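In `c1ccc([C:9]#[N+:1][N-:4][C:7](c2ccco2)=[O:6])cc1>>c1ccc(-[c:9]2[o:6][c:7](-c3ccco3)[n:4][n:1]2)cc1`, one new bond has to be made, C9-O6, and no bond has to be broken outright. The remaining changes lie within the chain of atoms C9, N1, N4, C7 and O6. On the left, C9 is triply bonded to N1, N1 carries the positive formal charge and N4 the negative one, and C7 bears the furan ring and a double bond to O6. On the right, the same five atoms form a five-membered ring, with the phenyl group on C9 and the furan ring on C7. C7-O6 drops to a single bond. N4-C7 rises to a double bond. C9-N1, drawn triple on the left, is drawn double in the ring. The step drawn here, read from left to right, is a ring closure of an N-acyl nitrile imine to a 1,3,4-oxadiazole.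

The saddle point and the minima on both sides were optimised at B3LYP-D3(BJ)/def2-SVP; every other level below is a single point on those structures. How high is the barrier at the level of the optimisation, what energy separates the two sides, and how far do these numbers differ from one level to the next? Energies are given in electronic energy at B3LYP-D3(BJ)/def2-SVP in the gas phase, unless something else is named, and a barrier is counted from the reactant at its lowest located minimum. For the passage from the open chain to the saddle point, the calculation finds a barrier in electronic energy above the reactant at its lowest located minimum at B3LYP-D3(BJ)/def2-SVP in the gas phase that comes to 7.0 kcal/mol. Between the open chain and the ring lies a reaction energy in electronic energy between the separate, relaxed molecules of the two sides at B3LYP-D3(BJ)/def2-SVP in the gas phase that comes to -31.2 kcal/mol.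

The first single point uses M06-2X/6-31G(d). Here the closure of the ring has a barrier in electronic energy above the reactant at its lowest located minimum at M06-2X/6-31G(d)//B3LYP-D3(BJ)/def2-SVP in the gas phase that comes to 7.3 kcal/mol. The two sides of the step are separated by a reaction energy in electronic energy between the separate, relaxed molecules of the two sides at M06-2X/6-31G(d)//B3LYP-D3(BJ)/def2-SVP in the gas phase that comes to -40.3 kcal/mol. In electronic energy in the gas phase, the change from B3LYP-D3(BJ)/def2-SVP to M06-2X/6-31G(d)//B3LYP-D3(BJ)/def2-SVP moves the barrier, counted from the reactant at its lowest located minimum, by 0.3 kcal/mol, which counts as about the same.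

The basis set is the next thing to change, and the second single point uses M06-2X/6-311+G(d,p). The closure of the ring now has a barrier in electronic energy above the reactant at its lowest located minimum at M06-2X/6-311+G(d,p)//B3LYP-D3(BJ)/def2-SVP in the gas phase that comes to 8.6 kcal/mol. Open chain and ring are separated by a reaction energy in electronic energy between the separate, relaxed molecules of the two sides at M06-2X/6-311+G(d,p)//B3LYP-D3(BJ)/def2-SVP in the gas phase that comes to -36.4 kcal/mol. In electronic energy in the gas phase, the change from B3LYP-D3(BJ)/def2-SVP to M06-2X/6-311+G(d,p)//B3LYP-D3(BJ)/def2-SVP raises the barrier, counted from the reactant at its lowest located minimum, by 1.6 kcal/mol.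

Functional and basis set are both different in the last single point, and for the closure of the ring the computed result is a barrier in electronic energy above the reactant at its lowest located minimum at ωB97X-D/def2-TZVP//B3LYP-D3(BJ)/def2-SVP in the gas phase that comes to 7.5 kcal/mol. The two sides stand apart by a reaction energy in electronic energy between the separate, relaxed molecules of the two sides at ωB97X-D/def2-TZVP//B3LYP-D3(BJ)/def2-SVP in the gas phase that comes to -36.2 kcal/mol. In electronic energy in the gas phase, the change from B3LYP-D3(BJ)/def2-SVP to ωB97X-D/def2-TZVP//B3LYP-D3(BJ)/def2-SVP moves the barrier, counted from the reactant at its lowest located minimum, by 0.5 kcal/mol, which counts as about the same.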